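`Br[C:7]1=[CH:10][C:3](=[O:5])[C:1](=[O:8])[O:2]1>>Br[C:7]([CH:10]=[C:3]=[O:5])=[O:2].[C-:1]#[O+:8]`

`CC(=O)N(C)[C:7]1=[CH:10][C:3](=[O:5])[C:1](=[O:8])[O:2]1>>CC(=O)N(C)[C:7]([CH:10]=[C:3]=[O:5])=[O:2].[C-:1]#[O+:8]`

As drawn, from left to right, either reaction is a loss of carbon monoxide from a furan-2,3-dione to an alpha-oxoketene.

The single change between the two structures is the group on C7: a bromine atom in the bromo member, and an acetyl(methyl)amino group, attached through its nitrogen, in the acetyl(methyl)amino member. The rest of each reactant is the same five-membered ring of C1, C3, C10, C7 and O2. C1 and C3 are neighbouring carbonyl carbons, bearing O8 and O5; C10 bears a hydrogen and is double-bonded to C7; C7 is also bonded to the ring oxygen O2. In both members two bonds break, O2-C1 and C1-C3, and no new bond forms between atoms that were apart. C1 leaves the ring with O8, and C1-O8 becomes the triple bond of carbon monoxide. O2-C7 rises to a double bond, C10-C7 drops to a single bond, and C3-C10 rises to a double bond. The changed group sits on an atom that keeps all its neighbours: C7 is in neither breaking bond, and it stands next to O2, which loses C1. The products are carbon monoxide and an open chain in which C7 carries the varied group, the carbonyl oxygen O2 and C10, with C10, C3 and O5 forming the ketene end.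

Every barrier below is an electronic energy at B3LYP-D3(BJ)/def2-SVP; each structure is the one optimised in the gas phase, and the solvent model is laid on it by a single point; either member's barrier starts from the reactant at its lowest located minimum; no lower barrier is named where the two lie within 1.0 kcal/mol. In the gas phase the barrier is 17.2 kcal/mol for the bromo member and 23.6 kcal/mol for the acetyl(methyl)amino member; between the two lies a gap of 6.4 kcal/mol, the bromo member being the lower. In a conductor-like polarizable continuum model of acetonitrile, the bromo member has a barrier of 19.2 kcal/mol and the acetyl(methyl)amino member one of 27.8 kcal/mol; between the two lies a gap of 8.6 kcal/mol, the bromo member being the lower. The change from the gas phase to the conductor-like model of acetonitrile moves the bromo member's barrier by +2.0 kcal/mol and the acetyl(methyl)amino member's by +4.2 kcal/mol; the gap between the two, counted as the acetyl(methyl)amino member's barrier less the bromo member's, changes from +6.4 kcal/mol to +8.6 kcal/mol, by 2.2 kcal/mol. With 345 pairs of 238 reactions of this class counted, a gap moves by 0.4 kcal/mol in the median where a barrier moves by 3.0 kcal/mol (sizes alone), and by 0.9 kcal/mol or less in eight pairs of ten; where the gap is called in the gas phase, in 196 pairs, the order holds in the conductor-like model of acetonitrile in 183, turns in none and is too close to call in 13; this pair is among those counted. If a further pair of this class is in question, the gap in the gas phase carries over to the conductor-like model of acetonitrile as it is, within 0.9 kcal/mol in eight cases of ten; the barriers themselves move at least twice as far: 3.0 kcal/mol in the median against 0.4 kcal/mol; these numbers are on the change of medium alone, not on how true the continuum model is. With 2.2 kcal/mol, the move of this pair's gap lies beyond the 0.9 kcal/mol that eight of ten keep; and the order stands: the lower barrier is the bromo member's in the gas phase and in the conductor-like model of acetonitrile.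

How often such an estimate holds was counted on some computed cases of the class; for further cases it may hold less often.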